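Student: How high is the barrier for closing `[CH2:7]=[C:4](O)[CH:5]=[C:2]=[O:1]` to `O=C1[C@@H]2C[C@]12O`, and what does the transition state look like?

Tutor: Let us begin where a forecaster began who saw only the two structures. The forecaster thought of the product cage before anything else. Two new bonds have to close inside one small molecule. C4-C2 forms between the carbon that bears the hydroxyl group and the central carbon of the ketene unit. C5-C7 forms between the methine carbon and the terminal methylene carbon. With labels, the step is `O[C:4]([CH:5]=[C:2]=[O:1])=[CH2:7]>>O[C@@:4]12[C:2](=[O:1])[C@@H:5]1[CH2:7]2`. In the drawn structures the four carbons C2, C4, C5 and C7 end up in two fused three-membered rings that share the C4-C5 edge.

The forecaster reasoned that each pair of atoms is already linked through one carbon in the chain and would have to be pulled in to the length of a single bond. It reasoned that the conjugated and cumulated system of the starting material would be given up for a cage of bent bonds. From this the forecaster expected a climb in energy from reactant to product, and it expected a barrier above that of ordinary cycloadditions. The forecaster argued that the transition state should already carry the cost of the cage. The forecaster concluded that the transition state should be late and should look like the product.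

On the two distances, the forecaster held that the hydroxyl group would enrich C4 in electrons (a mistake, since in an enol it enriches the far carbon, here C7) and that C2 would be the electrophilic partner. The forecaster therefore expected the C4-C2 contact to be the tighter of the two at the saddle point, and it guessed a longer distance for C5-C7.

Now to what the calculation gives, geometry before energy. The saddle point, in which the reacting atoms form a ring of four, shows lengths of 1.63 Å for C4-C2 and 2.14 Å for C5-C7 at the transition state. For the end of the path the calculation gives C4-C2 measuring 1.46 Å at the product end of the path and C5-C7 measuring 1.51 Å.

How far has each bond come at that point? A word on the terms: by bond order is meant the Wiberg bond order in the IAO basis, by charge the IAO charge, at B3LYP-D3(BJ)/def2-SVP. By that measure, C4-C2 has made 65% of its change in bond order at the transition state, and C5-C7 has made 42% of its change in bond order. For the pair, the two forming bonds have made 53% of their change in bond order on average. As for the course of the path, along the path the bonds change in one stage.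

The energies need a convention too: unless something else is named, an energy here is an electronic energy at ωB97M-V/def2-TZVP on geometries from B3LYP-D3(BJ)/def2-SVP in the gas phase, and a barrier is counted from the minimum at the reactant end of the path. For the reaction as a whole the calculation gives a reaction energy of 23.1 kcal/mol in electronic energy between the minima at the two ends of the path at ωB97M-V/def2-TZVP//B3LYP-D3(BJ)/def2-SVP in the gas phase. For the climb itself, the same saddle point gives a barrier in electronic energy above the minimum at the reactant end of the path in the gas phase of 64.4 kcal/mol at B3LYP-D3(BJ)/def2-SVP, 63.0 kcal/mol at M06-2X/def2-TZVP and 64.0 kcal/mol at ωB97M-V/def2-TZVP.

That leaves the verdicts, guess by guess. On the contact at the hydroxyl-bearing carbon: the blind forecast of 1.95 Å for C4-C2 at the transition state came out 0.32 Å too long. On the other contact: the forecast of 2.10 Å for C5-C7 came out 0.04 Å too short, which counts as a hit. On the place of the saddle point along the path: the blind forecast that the transition state would be late does not hold: this is a central transition state. On the height of the climb: the blind forecast of 52.0 kcal/mol for the barrier in electronic energy above the minimum at the reactant end of the path at ωB97M-V/def2-TZVP//B3LYP-D3(BJ)/def2-SVP in the gas phase came out 12.0 kcal/mol too low.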